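How far along its path does the saddle point of this step lie, and where does that place it among the steps of its class?

The groups on and next to the reacting atoms can be read off the reaction as drawn: `[CH3:8][OH:6].CC(C)C[C:5](C1CC1)=[O:9]>>[CH2:8]=[O:6].CC(C)C[C@@H:5](C1CC1)[OH:9]`. C5 is the carbonyl carbon of the ketone and carries two carbon groups, a cyclopropyl group and an isobutyl group, and no hydrogen. The ring atom bound to C5 bears one hydrogen and two ring methylene groups. On the other side, the methylene carbon bound to C5 is joined to a carbon that bears two methyl groups. O9 is the carbonyl oxygen, bound to C5 alone. The other partner is methanol. Its carbon C8 bears three hydrogens, H8 among them, and O6, and it carries no carbon group. O6 bears C8 and H6 and nothing else.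

As drawn, from left to right, this step is an uncatalysed transfer of two hydrogens from an alcohol to a carbonyl group.

Read from the labels, H8 leaves C8 and arrives on C5, and H6 leaves O6 and arrives on O9. H8-C5 forms and H6-O9 forms. H8-C8 breaks and O6-H6 breaks. C8-O6 rises to a double bond, and C5-O9 drops to a single bond. The two atoms that give up a hydrogen, C8 and O6, are bonded to each other, and the two atoms that take one up, C5 and O9, are bonded to each other as well. Carbon passes its hydrogen to carbon, and oxygen passes its hydrogen to oxygen. All of these changes belong to the same step, and each of the two carbon-oxygen bonds keeps its two atoms and changes its order. The two unnamed hydrogens stay on C8, and the cyclopropyl and isobutyl groups stay on C5. Methanol ends as formaldehyde, `[CH2:8]=[O:6]`. The ketone ends as a secondary alcohol, `CC(C)C[C@H:5]([OH:9])C1CC1`, in which C5 carries four different groups: the former H8, the hydroxyl group made of O9 and the former H6, the cyclopropyl group and the isobutyl group. This alcohol is drawn with one configuration at C5.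

Counted from the complex of the two partners, the energies are electronic, at B3LYP-D3(BJ)/def2-SVP in the gas phase; how far a bond has come is measured by the share made of its change in Wiberg bond order from end to end of the path. This step's barrier is 35.9 kcal/mol and its reaction energy +16.3 kcal/mol. The saddle point in numbers: H8-C5 1.35 Å (bond order 0.45), H6-O9 1.13 Å (bond order 0.51), H8-C8 1.34 Å (bond order 0.48) and O6-H6 1.27 Å (bond order 0.36). On the mean the four forming and breaking bonds have come 54% of their way at the saddle point; the 125 steps of its class computed alike show a median of 51%, eight of ten between 48% and 53%: this step lies at the upper edge of that span, within a point of its end. Up to a reaction energy of +6.0 kcal/mol, their median, these steps make up the less uphill half, with saddle points at a median of 50%; the other half at 52%: in this class the bonds have come less far at the saddle points of the less uphill steps; this step is of the more uphill half. Three classes computed alike, in the order of their median reaction energies, each with that median and with the median of how far the bonds have come at its saddle points: 33 steps of the kind a 1,3-dipolar cycloaddition of a nitrile ylide to a nitrile: -57.3 kcal/mol, 23%; 57 steps of the kind a transfer of two hydrogens from an amine borane to an imine: -19.8 kcal/mol, 38%; this step's own class, 125 steps: +6.0 kcal/mol, 51%. On a next step of this step's class allow for 3 points to either side of the class's median: eight of ten or more of its steps lie within that; less far the less uphill that next step is.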